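I read the step as drawn: `FC(F)(F)[C:9]#[C:1][CH2:5][O:6][S:2]c1ccccc1>>FC(F)(F)[C:9](=[C:1]=[CH2:5])[S@:2](c1ccccc1)=[O:6]`. C9 carries a trifluoromethyl group and sits at one end of the triple bond. C1 is the other end of that triple bond, and it is joined to C5, a methylene carbon. C5 is joined to O6, O6 is joined to S2, and S2 carries a phenyl ring. Now the bonds. One new bond forms, C9-S2. One bond breaks, C5-O6. C1-C5 rises to a double bond. O6-S2 rises to a double bond. C9-C1 is a triple bond on the left and a double bond on the right.

As drawn, from left to right, this step is a [2,3]-sigmatropic rearrangement of a propargylic sulfenate to an allenyl sulfoxide.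

At the saddle point the reacting atoms form a ring of five atoms. The saddle point and the minima on both sides were optimised at B3LYP-D3(BJ)/def2-SVP in the gas phase. Every other level here is a single point on those geometries. So I have three questions. How high is the barrier at the geometry's own level? What does the step as a whole come to there? How far do both numbers differ at the other levels?

What follows is electronic energy at B3LYP-D3(BJ)/def2-SVP in the gas phase, with each barrier counted from the reactant at its lowest located minimum, wherever nothing else is named.

I start at home. The calculation gives a barrier of 20.0 kcal/mol at B3LYP-D3(BJ)/def2-SVP in the gas phase, in electronic energy, above the reactant at its lowest located minimum. For the whole step I have a 5.1 kcal/mol reaction energy at B3LYP-D3(BJ)/def2-SVP in the gas phase, in electronic energy, between the reactant and the product, each at its lowest located minimum.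

I fix my route now: one basis set after the other, then one functional after the other. At each stop I note the barrier, the reaction energy and the shift.

Now I change the basis set alone. This stop brings a barrier of 17.9 kcal/mol at B3LYP-D3(BJ)/6-31G(d)//B3LYP-D3(BJ)/def2-SVP in the gas phase, in electronic energy, above the reactant at its lowest located minimum. The whole step stands at a 1.7 kcal/mol reaction energy at B3LYP-D3(BJ)/6-31G(d)//B3LYP-D3(BJ)/def2-SVP in the gas phase, in electronic energy, between the reactant and the product, each at its lowest located minimum. From B3LYP-D3(BJ)/def2-SVP to B3LYP-D3(BJ)/6-31G(d)//B3LYP-D3(BJ)/def2-SVP the barrier, counted from the reactant at its lowest located minimum, falls by 2.1 kcal/mol; both barriers are in electronic energy in the gas phase.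

I stay on that basis set for the next stop. Here I find a barrier of 18.7 kcal/mol at B3LYP/6-31G(d)//B3LYP-D3(BJ)/def2-SVP in the gas phase, in electronic energy, above the reactant at its lowest located minimum. Beside it I write a 2.0 kcal/mol reaction energy at B3LYP/6-31G(d)//B3LYP-D3(BJ)/def2-SVP in the gas phase, in electronic energy, between the reactant and the product, each at its lowest located minimum. From B3LYP-D3(BJ)/def2-SVP to B3LYP/6-31G(d)//B3LYP-D3(BJ)/def2-SVP the barrier, counted from the reactant at its lowest located minimum, falls by 1.3 kcal/mol; both barriers are in electronic energy in the gas phase.

Back to the basis set of the optimisation, and on to another functional. On those geometries I now get a barrier of 19.4 kcal/mol at PBE0-D3(BJ)/def2-SVP//B3LYP-D3(BJ)/def2-SVP in the gas phase, in electronic energy, above the reactant at its lowest located minimum. For the step I note a 3.8 kcal/mol reaction energy at PBE0-D3(BJ)/def2-SVP//B3LYP-D3(BJ)/def2-SVP in the gas phase, in electronic energy, between the reactant and the product, each at its lowest located minimum. From B3LYP-D3(BJ)/def2-SVP to PBE0-D3(BJ)/def2-SVP//B3LYP-D3(BJ)/def2-SVP the barrier, counted from the reactant at its lowest located minimum, moves by 0.6 kcal/mol: the two values count as about the same; both barriers are in electronic energy in the gas phase.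

One stop remains. On the same geometries I arrive at a barrier of 24.9 kcal/mol at ωB97X-D/def2-SVP//B3LYP-D3(BJ)/def2-SVP in the gas phase, in electronic energy, above the reactant at its lowest located minimum. With it comes a 7.1 kcal/mol reaction energy at ωB97X-D/def2-SVP//B3LYP-D3(BJ)/def2-SVP in the gas phase, in electronic energy, between the reactant and the product, each at its lowest located minimum. From B3LYP-D3(BJ)/def2-SVP to ωB97X-D/def2-SVP//B3LYP-D3(BJ)/def2-SVP the barrier, counted from the reactant at its lowest located minimum, rises by 4.9 kcal/mol; both barriers are in electronic energy in the gas phase. Outside that comparison, ωB97M-V/def2-TZVP, which benchmarks usually find more accurate, gives this step a barrier of 19.4 kcal/mol and a reaction energy of -3.7 kcal/mol on the same geometries. In electronic energy the step is therefore downhill, not uphill.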